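The groups at the reacting atoms can be read from the reaction as drawn, `O=[C:2]=[CH:7]F.C1CO[CH:6]=[CH:5]C1>>O=[C:2]1[C@H:7](F)[C@H:5]2CCCO[C@@H:6]12`: on the ketene, C7 bears fluorine and hydrogen, and C2 bears a doubly bonded oxygen; on the alkene, C6 bears the ring oxygen and a hydrogen, and C5 bears a ring methylene and a hydrogen.

As drawn, from left to right, this step is a [2+2] cycloaddition of a ketene with an alkene to a cyclobutanone.

What are the molecules on the two sides? On the left stand a ketene with fluorine on its terminal carbon and a six-membered ring of five carbons and one oxygen, whose one carbon-carbon double bond, C6-C5, starts at the carbon attached to that oxygen. On the right stands one molecule: a cyclobutanone fused to a six-membered ring that holds one oxygen, the two rings sharing C5 and C6.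

Which bonds are new? Two bonds form: C7-C5 and C2-C6.

Which bonds are gone? None is lost outright: C7-C2 drops to a single bond, and C6-C5 drops to a single bond.

Where do the groups stand in the new ring? The carbonyl carbon C2 has the fluorine-bearing C7 on one side and the oxygen-bearing C6 on the other. The product is drawn with a defined configuration at C7, C5 and C6, each of which keeps its hydrogen.

Energies, geometries and harmonic frequencies alike come from B3LYP-D3(BJ)/def2-SVP, gas phase; in this class two molecules become one; a reaction energy here is the product side's energy less the reactant side's, taken between the separate, relaxed molecules of the two sides.

A correction of +3.8 kcal/mol leads from this step's reaction energy of -33.7 kcal/mol in electronic energy to -29.9 kcal/mol with zero-point energy.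

Zero-point energy is what vibrations hold even at absolute zero; two molecules end as one, so free motion has turned into further vibrations, and the product side holds more zero-point energy.

Taking every class together, over 22,029 computed steps in which two molecules become one, none larger than 28 non-hydrogen atoms, +4.5 kcal/mol is the median correction, and from +3.4 kcal/mol to +5.6 kcal/mol lie four in five; for a step whose class is not counted, that gives: electronic reaction energy plus 4.5 kcal/mol, margin 1.1 kcal/mol. That margin comes from the classes counted, most of them cycloadditions, and holds less often outside them.

Narrowed to this class (85 counted steps) the median correction is +4.1 kcal/mol and four in five fall between +3.5 kcal/mol and +5.0 kcal/mol; this step lies inside that range.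

With the class known, add 4.1 kcal/mol to a further step's electronic reaction energy to get the one with zero-point energy, with a margin of 0.9 kcal/mol (how far that range reaches from its median); it is the correction's spread that the margin measures: how accurate the reaction energy is at this level is another matter.

For this step the coarser estimate is -29.2 kcal/mol, the computed value -29.9 kcal/mol: 0.7 kcal/mol away, inside the coarser rule's margin of 1.1 kcal/mol.

The class's rule, worked likewise: -33.7 kcal/mol plus 4.1 kcal/mol gives -29.6 kcal/mol, 0.3 kcal/mol from the computed -29.9 kcal/mol, inside the class's margin of 0.9 kcal/mol; the nearer estimate is the class's.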